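Let us begin with what stands on the board. The open-chain molecule is `C[C:1](=[O:5])/[CH:9]=[CH:3]/C(F)(F)F`. C3 carries the trifluoromethyl group and one hydrogen. Its neighbour C9 carries one hydrogen and links over to C1, and C1 carries a methyl group and the carbonyl oxygen O5. The other molecule is `C1C[CH:2]=[CH:4]C1`, a five-membered ring. C2 and C4 are its two alkene carbons, each with one hydrogen, and each is joined to a methylene of the ring.

Now we draw the whole change: `C[C:1](=[O:5])/[CH:9]=[CH:3]/C(F)(F)F.C1C[CH:2]=[CH:4]C1>>C[C:1]1=[CH:9][C@H:3](C(F)(F)F)[C@@H:2]2CCC[C@@H:4]2[O:5]1`. Two bonds form, C3-C2 and O5-C4. C9-C1 gains double-bond character, while C3-C9, C1-O5 and C2-C4 each drop to a single bond. A new six-membered ring closes, it holds the oxygen, and it is fused to the five-membered one.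

Where, then, is the fork? Both paths make the same two bonds, and they go by two names, endo and exo. On the endo path the rest of the ring that holds C2 and C4 points towards the diene's two inner carbons, C9 and C1; on the exo path it points away from them. The endo product is `C[C:1]1=[CH:9][C@H:3](C(F)(F)F)[C@@H:2]2CCC[C@@H:4]2[O:5]1` and the exo product is `C[C:1]1=[CH:9][C@@H:3](C(F)(F)F)[C@@H:2]2CCC[C@@H:4]2[O:5]1`, and as drawn they differ in the configuration at C3.

What would one say from the structures alone? The forecaster reasoned that the trifluoromethyl group on C3 would stay clear of the space taken by the ring on either path. It judged that neither that group nor the methyl group on C1 should tell the two paths apart. The forecaster pictured a contest between attractive overlap of the ring's carbons with the diene on the endo path and slight relief on the exo path. The forecaster expected that the endo path would gain a little more than it gave up, and that it would have the lower barrier.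

The setting, unless another is named: electronic energy, ωB97M-V/def2-TZVP//B3LYP-D3(BJ)/def2-SVP, the gas phase, with a barrier measured from the separated molecules. On the two barriers, the blind forecast that the endo path would have the lower barrier does not hold: the barrier in electronic energy above the separated molecules at ωB97M-V/def2-TZVP//B3LYP-D3(BJ)/def2-SVP in the gas phase on the endo path, 22.2 kcal/mol, and that on the exo path, 22.6 kcal/mol, are about the same.

We write the gap beside them: the barrier in electronic energy above the separated molecules at ωB97M-V/def2-TZVP//B3LYP-D3(BJ)/def2-SVP in the gas phase of the exo path and that of the endo path lie 0.4 kcal/mol apart, which counts as about the same. For the pair as a whole, the endo path and the exo path lie too close to name a winner.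

Turning to the products of the two paths, the reaction energy in electronic energy between the separate, relaxed molecules of the two sides at ωB97M-V/def2-TZVP//B3LYP-D3(BJ)/def2-SVP in the gas phase on the endo path, -35.2 kcal/mol, is higher than that on the exo path, -36.5 kcal/mol.

What do the transition states look like? A word on terms comes with that question: by bond order is meant the Wiberg bond order in the IAO basis, by charge the IAO charge, at B3LYP-D3(BJ)/def2-SVP. Along the reaction coordinate, the transition state is early in both paths. Taking the endo structure on its own, C3-C2 is further along than O5-C4 at the endo transition state. With the two saddle points side by side on the board, the two paths are about the same in the share of its change in bond order that C3-C2 has made, the share of its change in bond order that O5-C4 has made, the charge on C3, the charge on O5, the charge on C2 and the charge on C4, all at the transition state.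

We close with a second pair of barriers: the barrier in electronic energy above the separated molecules at B3LYP-D3(BJ)/def2-SVP in the gas phase on the endo path, 13.8 kcal/mol, and that on the exo path, 14.4 kcal/mol, are about the same.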